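`O=[S@@:4]1[CH2:7][CH:3]=[CH:1][CH2:5][O:8]1>>O=[S:4]=[O:8].[CH2:7]=[CH:3][CH:1]=[CH2:5]`

`O=[S@@:4]1[CH2:7][C:3](c2ncco2)=[CH:1][CH2:5][O:8]1>>O=[S:4]=[O:8].c1coc([C:3](=[CH2:7])[CH:1]=[CH2:5])n1`

The pair shown is made of two reactions of a single class: from left to right as drawn, a retro-hetero-Diels-Alder loss of sulfur dioxide from a sultine to a diene each time.

Same in both members: the left-hand side is one molecule, a six-membered sultine ring running S4, C7, C3, C1, C5, O8 and back to S4, with a double bond between C3 and C1 and a second oxygen on S4 outside the ring. The right-hand side is two molecules each time, sulfur dioxide and a diene. Sulfur dioxide is S4 with O8 and that outside oxygen; the diene is the carbon chain C7, C3, C1, C5. Gone on the right: C7-S4 breaks and C5-O8 breaks, which opens the ring. New on the right: C7-C3 rises to a double bond, C1-C5 rises to a double bond, O8-S4 rises to a double bond, and C3-C1 drops to a single bond. Now the one change, the same on both sides of each reaction. In the hydrogen member C3 carries a hydrogen. In the oxazol-2-yl member C3 carries an oxazol-2-yl group, attached through the carbon between the group's nitrogen and oxygen. So the group sits on C3, an atom whose bonds change, and next to C7, which is bonded to S4 on the left. On the right it sits on an inner carbon of the diene.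

The structures of reactants and products were optimised once, at B3LYP-D3(BJ)/def2-SVP, and their harmonic frequencies come from that level too; either member's reaction energy is a difference between the separate, relaxed molecules of the two sides: right-hand side less left-hand side; what is compared throughout is the reaction energy at B3LYP-D3(BJ)/def2-SVP in the gas phase; a difference of 1.0 kcal/mol or less is too close to call; above that, the lower reaction energy is the more negative or less positive one; the conditions behind a free energy are an ideal gas at 1 atm for each molecule, and 298.15 K; two product molecules have more free motion than the one reactant had, and only the free energy counts that gain of entropy.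

In electronic energy the hydrogen member shows a reaction energy of 14.4 kcal/mol, the oxazol-2-yl member one of 18.1 kcal/mol; the hydrogen member's reaction energy is the lower of the two, by 3.7 kcal/mol.

The reaction energies in free energy are -1.6 kcal/mol (the hydrogen member) and 1.9 kcal/mol (the oxazol-2-yl member): a difference of 3.5 kcal/mol, and the hydrogen member lies lower.

Subtracting the hydrogen member's reaction energy from the oxazol-2-yl member's gives the energy of a formal exchange: the oxazol-2-yl member's reaction forwards, the hydrogen member's backwards.

The shifts from electronic energy to free energy are -16.0 kcal/mol (the hydrogen member) and -16.2 kcal/mol (the oxazol-2-yl member): the difference goes from +3.7 kcal/mol to +3.5 kcal/mol, a change of 0.2 kcal/mol.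

For this class the count runs over 240 pairs, which draw on 221 reactions: the median shift of a reaction energy is 16.3 kcal/mol in size, the median change of a difference 0.4 kcal/mol; eight in ten differences change by 0.7 kcal/mol or less; 132 pairs can be ranked in electronic energy, and in free energy the ranking is unchanged in 121, reversed in none and lost, as too close, in 11; that count includes this pair.

For one more pair from the class, estimate the difference in free energy by the one in electronic energy; eight times out of ten the two lie within 0.7 kcal/mol; of the 132 ranked pairs the ranking survives in 121; for a single reaction energy the median shift is 16.3 kcal/mol, two times the difference's 0.4 kcal/mol or more; agreement between the two settings is counted; the accuracy of the harmonic treatment is a separate matter.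

This pair's own difference changes by 0.2 kcal/mol between the two settings, within the rule's 0.7 kcal/mol; the hydrogen member stays the lower member, in electronic energy and in free energy.

How often such an estimate holds was counted on some computed cases of the class; for further cases it may hold less often.

Oxidised sulfur needs a larger basis than def2-SVP. With the geometries unchanged, a better level, ωB97M-V/def2-TZVP, gives electronic reaction energies of +8.8 kcal/mol for the hydrogen member and +12.4 kcal/mol for the oxazol-2-yl member. In free energy that makes -3.8 kcal/mol for the oxazol-2-yl member, which is downhill, not uphill.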